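Consider the rearrangement `C=[C:2](N)[C:5](=O)/[C:7](C)=[CH:8]\O>>C=[C:2](N)[CH:8](O)[C:7](C)=[C:5]=O`, in which one molecule gives one molecule. How high is the barrier, and where between reactant and product does the transition state stand? Unless something else is named, an energy here is an electronic energy at B3LYP-D3/TZVP in the gas phase, and a barrier is counted from the reactant as the data set optimised it on its own. The energies are the RGD1 data set's own, at B3LYP-D3/TZVP; the set assigned the saddle point to this reaction with a trained classifier and reports no path followed from it at a DFT level; bond orders and charges are ours, at B3LYP-D3(BJ)/def2-SVP on the data set's geometries.

The solution begins with the drawn structures. In the reactant, C2 carries an amino group and a terminal methylene group and is bonded to the carbonyl carbon C5. C5 is bonded in turn to C7, which bears a methyl group, and C7 is doubly bonded to C8, the carbon with the hydroxyl group. In the product, C2 keeps its amino and methylene groups but is bonded to C8. C5 is now the middle carbon of a ketene unit. Four changes can be read from this comparison. C2-C8 forms. C5-C2 breaks. C5-C7 rises to a double bond. C7-C8 drops to a single bond. The aminovinyl group is thus found on the other terminus of the three-carbon unit made of C5, C7 and C8, and the reacting atoms C2, C5, C7 and C8 form a ring of four atoms at the transition state.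

What does that ring look like at the saddle point? The geometry shows lengths of 1.95 Å for C2-C8 and 1.76 Å for C5-C2 at the transition state. How much bonding do these two contacts hold, and what has become of the other two bonds in the ring? A word on definitions is needed here: charges are IAO charges and bond orders are Wiberg bond orders in the IAO basis, at B3LYP-D3(BJ)/def2-SVP on the data set's geometries. For the two bonds to C2 the calculation gives a C2-C8 bond order of 0.45 at the transition state and a C5-C2 bond order of 0.59. For the carbon framework it gives a C5-C7 bond order of 1.50 and a C7-C8 bond order of 1.04.

How far has each of the two bonds to C2 come? In shares of the change, C2-C8 has made 46% of its change in bond order, and C5-C2 has made 40% of its change in bond order. Where does this place the transition state? As an average, on average the two forming and breaking bonds stand at 43% of their change in bond order, and the saddle point is central. Do these two bonds keep pace? The calculation gives a synchronicity of 0.93 at the transition state.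

How high does this four-membered arrangement lie? The calculation gives a 71.4 kcal/mol barrier in electronic energy at B3LYP-D3/TZVP in the gas phase (above the reactant as the data set optimised it on its own). How do the two sides compare in energy? The calculation gives a reaction energy of 18.6 kcal/mol in electronic energy at B3LYP-D3/TZVP in the gas phase (between the molecules of the two sides, each as the data set optimised it on its own). What, then, is the cost of the back reaction? The calculation gives a reverse barrier of 52.9 kcal/mol in electronic energy at B3LYP-D3/TZVP in the gas phase (above the product as the data set optimised it on its own).

The answer: a barrier of 71.4 kcal/mol in electronic energy at B3LYP-D3/TZVP in the gas phase (above the reactant as the data set optimised it on its own); a central transition state.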